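On seeing `c1c(N(c2c[c:4](c(cc2)C#N)[Cl:6])CC)c(ccc1-c1ccccc1)C.c1c[c:3](ccc1F)[O-:5]>>c1cccc(c1)-c1ccc(c(N(c2c[c:4]([O:5][c:3]3ccc(cc3)F)c(C#N)cc2)CC)c1)C.[Cl-:6]`, the forecaster thought at once of the cyano group ortho to C4 as the only real activator. The step is an attack of an anionic nucleophile at an aromatic carbon that bears a halogen. As drawn, C4-O5 forms, C4-Cl6 breaks and chloride leaves as the second product.

The forecaster reasoned that the cyano group could take up the negative charge arriving on the ring as O5 adds. The diarylamino nitrogen, being meta to C4, should push no density directly onto that carbon. It reasoned that the same nitrogen would donate into the cyano-bearing carbon para to it and dull the activation. The ring should then be only moderately electrophilic. The forecaster judged the phenoxide a soft, delocalised and fairly weak nucleophile. It thought the fluorine would change this little. Chloride should be a good leaving group. With a single activator and a good leaving group, the forecaster expected no deep addition intermediate. The forecaster pictured one transition state close to an addition geometry. The barrier should have to pay for disrupting the aromatic ring. It should also have to pay for losing the favourable contact between the anion and the neutral arene. The forecaster expected C4-O5 to be mostly formed at the transition state and clearly longer than a normal aryl ether bond. It expected C4-Cl6 to be moderately stretched as charge began to move onto chlorine.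

Both energies and geometries stem from the neural network potential OrbMol v2. For this case, barriers count from the partners' complex, in gas-phase free energy (low modes treated after Grimme, 298 K, 1 atm). The calculation assigns the step a barrier of 23.4 kcal/mol. The blind forecast of 21.0 kcal/mol for the barrier came out 2.4 kcal/mol too low. The step as a whole has a reaction energy that comes to -20.8 kcal/mol from one end of the path to the other, with the products together as one complex. One arrangement and conformer of the partners was followed, and a lower one may exist.

For the bonds themselves, the charges and the Wiberg bond orders are those of GFN2-xTB. The bonds around C4 and O5 carry a bond order of 0.46 for C4-O5 at the transition state, a bond order of 0.91 for C4-Cl6 and a bond order of 1.23 for C3-O5. On the two partners, the substrate has taken up electron density at the transition state, and the 4-fluorophenoxide has given up electron density at the saddle point.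

The lengths come next. For the incoming oxygen, the optimised structure has C4-O5 of length 1.81 Å at the saddle. The guess of 1.83 Å for C4-O5 lay 0.02 Å too long. The finished ether linkage shows C4-O5 measuring 1.36 Å at the end of the path. The leaving chlorine comes with C4-Cl6 at 1.73 Å at the path's reactant end, set beside a C4-Cl6 distance of 1.79 Å in the transition structure. The forecast of 2.08 Å for C4-Cl6 ended up 0.29 Å too long. The potential mimics ωB97M-V with def2-TZVPD. The energy of the saddle point was lowered by three tenths of a kcal/mol, to match DFT on like steps.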